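Which barrier and which reaction energy does each level of theory give for the step below, on structures optimised at a single level?

The bonds to be made and broken stand in the reaction `Clc1ccccc1[C:8]1=[CH:5][CH2:10][CH:6]=[CH:3][CH2:11]1>>Clc1ccccc1-[c:8]1[cH:5][cH:10][cH:6][cH:3][cH:11]1.[H][H]`: H10-C10 and C11-H11 break, and H10-H11 forms. As drawn, from left to right, this step is a loss of dihydrogen from a cyclohexa-1,4-diene to an arene. The two carbons that give up a hydrogen, C10 and C11, stand across the six-membered ring from each other. C5 and C8 lie on one path round the ring, C6 and C3 on the other. The drawn double bonds of the reactant are C5-C8 and C3-C6, and the chlorophenyl group stands on C8 on both sides of the arrow.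

The saddle point and the minima on both sides were optimised at B3LYP-D3(BJ)/def2-SVP in gas phase. Two further levels, B3LYP/def2-SVP and M06-2X/def2-TZVP, are single points on those structures. How high is the saddle point at each of the three levels? What does the overall reaction energy come to? And how large is each shift against the level of the structures?

For the numbers that answer these questions, energies are given in electronic energy at B3LYP-D3(BJ)/def2-SVP in the gas phase, unless something else is named, and a barrier is counted from the reactant at its lowest located minimum. The calculation gives a barrier of 46.7 kcal/mol in electronic energy above the reactant at its lowest located minimum at B3LYP-D3(BJ)/def2-SVP in the gas phase. The first single point yields a barrier of 49.1 kcal/mol in electronic energy above the reactant at its lowest located minimum at B3LYP/def2-SVP//B3LYP-D3(BJ)/def2-SVP in the gas phase. The second single point comes to a barrier of 50.9 kcal/mol in electronic energy above the reactant at its lowest located minimum at M06-2X/def2-TZVP//B3LYP-D3(BJ)/def2-SVP in the gas phase.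

Now the two sides of the arrow, the arene and dihydrogen on the right. For these the calculation arrives at a reaction energy of -1.3 kcal/mol in electronic energy between the separate, relaxed molecules of the two sides at B3LYP-D3(BJ)/def2-SVP in the gas phase. The first single point yields a reaction energy of -2.5 kcal/mol in electronic energy between the separate, relaxed molecules of the two sides at B3LYP/def2-SVP//B3LYP-D3(BJ)/def2-SVP in the gas phase. The second comes to a reaction energy of -0.2 kcal/mol in electronic energy between the separate, relaxed molecules of the two sides at M06-2X/def2-TZVP//B3LYP-D3(BJ)/def2-SVP in the gas phase.

That leaves the shifts of the barrier, taken in the same order. At B3LYP-D3(BJ)/def2-SVP, in electronic energy, the D3(BJ) dispersion term lowers the barrier, counted from the reactant at its lowest located minimum, by 2.4 kcal/mol. In electronic energy in the gas phase, the change from B3LYP-D3(BJ)/def2-SVP to M06-2X/def2-TZVP//B3LYP-D3(BJ)/def2-SVP raises the barrier, counted from the reactant at its lowest located minimum, by 4.3 kcal/mol.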